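`CC[n:9]1[n:2][c:7](C(C)(C)C)[o:5][c:6]1=O`

The bonds to look at are C7-O5 and N9-C6, both in the ring of the reaction as drawn: `CC[n:9]1[n:2][c:7](C(C)(C)C)[o:5][c:6]1=O>>CC[N-:9][N+:2]#[C:7]C(C)(C)C.O=[C:6]=[O:5]`. The step drawn here, read from left to right, is a loss of carbon dioxide from a 1,3,4-oxadiazol-2(3H)-one to a nitrile imine. The reactant is a five-membered ring of N9, N2, C7, O5 and C6. N9 carries an ethyl group and C7 carries a tert-butyl group. C6 stands between N9 and O5 and also carries a carbonyl oxygen outside the ring. Written with localised bonds, the ring has a double bond between N2 and C7. In the drawing two bonds break and none forms: C7-O5 breaks and N9-C6 breaks, which opens the ring on both sides of the C6-O5 pair. C6 departs with both oxygens as carbon dioxide, and C6-O5 rises to a double bond. The other fragment is an open chain with a new triple bond, C7-N2. In that chain N2 bears a formal positive charge and N9 bears a formal negative charge. Geometries from B3LYP-D3(BJ)/def2-SVP; on them electronic energies in the gas phase, barriers from the reactant at its lowest located minimum. This step's barrier reads 56.2 kcal/mol at M06-2X/def2-TZVP and 58.0 kcal/mol at ωB97M-V/def2-TZVP, a move by +1.8 kcal/mol. In its class 111 steps are computed alike, median move +0.9 kcal/mol; eight of ten moves range from +0.5 kcal/mol to +1.5 kcal/mol: this step lies over the upper end of that span. Take what M06-2X/def2-TZVP gives for the barrier of a next step computed alike, add the class's median, and the result estimates the ωB97M-V/def2-TZVP barrier within an allowance of 0.6 kcal/mol: in eight of ten cases or more a counted step stayed within the allowance. If nothing is added, this step's barrier at M06-2X/def2-TZVP is 1.8 kcal/mol off the one at ωB97M-V/def2-TZVP; the median puts the sum at 57.1 kcal/mol, a distance of 0.9 kcal/mol: outside the allowance. The 111 steps counted include this step.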